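`Fc1ccc([C:2]#[N+:9][CH2-:3])cc1.Fc1ccc([C:7]#[CH:8])cc1`

C2-C7 and C3-C8 have to form in `Fc1ccc([C:2]#[N+:9][CH2-:3])cc1.Fc1ccc([C:7]#[CH:8])cc1>>Fc1ccc([C:2]2=[N:9][CH2:3][CH:8]=[C:7]2c2ccc(F)cc2)cc1`, and no atom pair comes apart. Reading the drawing slowly: in `Fc1ccc([C:2]#[N+:9][CH2-:3])cc1`, C2 and C3 both sit on N9, with the formal plus charge on N9 and the formal minus charge on C3, the methylene end. In `Fc1ccc([C:7]#[CH:8])cc1`, C7 and C8 are neighbours joined by a triple bond, and C7-C8 is drawn double in the product, as is C2-N9, which also starts as a triple bond. The two new bonds close a ring, and `Fc1ccc(C2=CCN=C2c2ccc(F)cc2)cc1` has a five-membered ring with neither formal charge left.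

Now the one change. The second member keeps `[CH2-:3][N+:9]#[C:2]c1ccc(F)cc1` and takes `[CH:8]#[C:7]C(C)C` as its partner, with an isopropyl group where the 4-fluorophenyl group stood. The varied group sits directly on C7, an atom that gains a new bond, and C8 next to it carries a hydrogen in both members. Open questions for these notes: what happens to the barrier? What happens to C2-C7, the bond made at the carbon with the group? And to C3-C8, made at the other end of the triple bond? Where does each member's step end?

Energies need a convention: unless something else is named, an energy here is an electronic energy at ωB97M-V/def2-TZVP on geometries from B3LYP-D3(BJ)/def2-SVP in the gas phase and a barrier is counted from the separated molecules. In the calculation, from the isopropyl member to the 4-fluorophenyl member the barrier in electronic energy above the separated molecules at ωB97M-V/def2-TZVP//B3LYP-D3(BJ)/def2-SVP in the gas phase goes down by 2.1 kcal/mol, from 8.7 kcal/mol to 6.6 kcal/mol.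

On to the saddle points, with one more convention for later me: by bond order is meant the Wiberg bond order in the IAO basis, by charge the IAO charge, at B3LYP-D3(BJ)/def2-SVP. Placing them on the path, the transition state is early in both members.

Take C2-C7 to begin with, the bond at the carbon that carries the group. How long is it in each member? In the optimised structures, C2-C7 at the transition state of the isopropyl member, 2.51 Å, is shorter than that bond at the transition state of the 4-fluorophenyl member, 2.55 Å. Now the bond at the hydrogen-bearing end, where C3-C8 at the transition state of the 4-fluorophenyl member, 2.38 Å, is shorter than that bond at the transition state of the isopropyl member, 2.42 Å.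

How do the two new bonds stand inside each member? For the 4-fluorophenyl member, C2-C7 at the transition state of the 4-fluorophenyl member, 2.55 Å, is longer than C3-C8, 2.38 Å. Turning to the isopropyl member, C3-C8 at the transition state of the isopropyl member, 2.42 Å, is shorter than C2-C7, 2.51 Å. As for progress, at the transition state of the isopropyl member, C3-C8 and C2-C7 are about equally far along.

What about charge on the reacting carbons? Looking at C2, the charge on C2 at the transition state of the isopropyl member, 0.00 e, is more negative than that at the transition state of the 4-fluorophenyl member, 0.03 e. At the other new bond is C8, and the charge on C8 at the transition state of the isopropyl member, -0.27 e, is more negative than that at the transition state of the 4-fluorophenyl member, -0.24 e. For the remaining pair of reacting carbons, the two members are about the same in the charge on C3 and the charge on C7, all at the transition state.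

Where does the step end for each member? Going by the calculation, the reaction energy in electronic energy between the separate, relaxed molecules of the two sides at ωB97M-V/def2-TZVP//B3LYP-D3(BJ)/def2-SVP in the gas phase for the 4-fluorophenyl member, -94.8 kcal/mol, is lower than that for the isopropyl member, -93.7 kcal/mol.

Worth keeping in these notes as well, from the calculation, the barrier in electronic energy above the separated molecules at B3LYP-D3(BJ)/def2-SVP in the gas phase for the 4-fluorophenyl member, 3.3 kcal/mol, is lower than that for the isopropyl member, 6.0 kcal/mol.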